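Groups at the reacting atoms, read straight off the drawing: `C/[N+:10]([CH2-:2])=[CH:4]/[C:6](C)=[O:8].c1cncc([C:3]#[CH:7])c1>>C[N:10]1[CH2:2][C:3](c2cccnc2)=[CH:7][C@H:4]1[C:6](C)=[O:8]`. The step drawn here, read from left to right, is a 1,3-dipolar cycloaddition of an azomethine ylide to an alkyne. The azomethine ylide `[CH2-:2]/[N+:10](C)=[CH:4]\[C:6](C)=[O:8]` is a chain of three reacting-end atoms: C2, N10 and C4. C2 is a methylene end with two hydrogens and the formal minus charge. N10, in the middle, has the formal plus charge and a methyl group, and it is drawn with a double bond to C4. C4 has one hydrogen and an acetyl group, attached through the carbonyl carbon C6, with O8 as the carbonyl oxygen. The alkyne `[CH:7]#[C:3]c1cccnc1` is a terminal one: C7 has a single hydrogen, and C3 has a pyridine ring, joined at the ring position meta to the ring nitrogen. As drawn, the methylene end of the ylide meets the ring-bearing alkyne carbon, and the acetyl-bearing end meets the terminal alkyne carbon. Two bonds form: C2-C3 and C4-C7. The C7-C3 triple bond is left as a double bond. New in `C[C:6](=[O:8])[C@@H:4]1[CH:7]=[C:3](c2cccnc2)[CH2:2][N:10]1C` is a five-membered ring made of N10, C2, C3, C7 and C4, with its one double bond between C3 and C7. The formal charges are gone, N10 is a neutral amine nitrogen, and C4 is a stereocentre. On geometries from B3LYP-D3(BJ)/def2-SVP throughout: electronic energies in the gas phase, with barriers from the separated molecules. At M06-2X/def2-TZVP this step's barrier is 6.3 kcal/mol, at ωB97M-V/def2-TZVP 5.7 kcal/mol: a move by -0.6 kcal/mol. That move has a median of -0.6 kcal/mol in its class (49 steps computed alike) and runs from -1.1 kcal/mol to -0.4 kcal/mol in eight of ten: this step lies inside that span. What carries over to a next step computed alike is the barrier at M06-2X/def2-TZVP plus the class's median, with an allowance of 0.5 kcal/mol, as an estimate of the barrier at ωB97M-V/def2-TZVP: in the class itself that held for eight of ten or more of the steps. If nothing is added, this step's barrier at M06-2X/def2-TZVP is 0.6 kcal/mol off the one at ωB97M-V/def2-TZVP; once the median is added the distance is 0.0 kcal/mol (the sum: 5.7 kcal/mol): within the allowance. The 49 steps counted do not include this step.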